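The bonds we have to make and break come straight from the drawing, and here it is on the board: `FC(F)(F)[C:8]#[N+:5][S-:4].C[C:7](C)=[N:3]C1CC1>>C[C:7]1(C)[C:8](C(F)(F)F)=[N:5][S:4][N:3]1C1CC1`. On the left stands `FC(F)(F)[C:8]#[N+:5][S-:4]`, with the trifluoromethyl group on C8, and beside it `C[C:7](C)=[N:3]C1CC1`, with two methyl groups on C7 and a cyclopropyl group on N3. C8-C7 is a new bond, and S4-N3 is a new bond. C7-N3 drops to a single bond. C8-N5 is drawn triple on the left and double on the right. The product, `CC1(C)C(C(F)(F)F)=NSN1C1CC1`, carries a five-membered ring. As drawn, from left to right, this step is a 1,3-dipolar cycloaddition of a nitrile sulfide to an imine. This way round is one of two ways in which these two partners could add; calculation alone does not settle which way such partners take in an experiment.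

Now the questions for the board. How high is the saddle point above the two molecules we start from? What becomes of that height when we change the kind of energy we count in? And what becomes of it when the same structures go to another level of theory?

To fix our terms, here the level is ωB97M-V/def2-TZVP//B3LYP-D3(BJ)/def2-SVP in the gas phase, energies are told in electronic energy and a barrier is measured from the separated molecules, save where something else is named. On that footing the step has a barrier that comes to 13.0 kcal/mol in electronic energy above the separated molecules at ωB97M-V/def2-TZVP//B3LYP-D3(BJ)/def2-SVP in the gas phase.

Let us walk through the kinds of energy, rung by rung. With zero-point energy we reach a barrier that comes to 14.1 kcal/mol in electronic energy with zero-point energy above the separated molecules at ωB97M-V/def2-TZVP//B3LYP-D3(BJ)/def2-SVP in the gas phase. Enthalpy is the next rung, and there the step shows a barrier that comes to 13.4 kcal/mol in enthalpy above the separated molecules at ωB97M-V/def2-TZVP//B3LYP-D3(BJ)/def2-SVP in the gas phase. The free energy of activation is the difference in Gibbs free energy between the saddle point and the separated molecules in their standard state. For this quantity the calculation has a barrier that comes to 28.2 kcal/mol in free energy (harmonic, 1 atm) above the separated molecules at ωB97M-V/def2-TZVP//B3LYP-D3(BJ)/def2-SVP in the gas phase. The low modes can be treated another way, and then the step has a barrier that comes to 28.1 kcal/mol in free energy (low modes after Grimme, 1 atm) above the separated molecules at ωB97M-V/def2-TZVP//B3LYP-D3(BJ)/def2-SVP in the gas phase. Then comes the standard state, where we find a barrier that comes to 26.3 kcal/mol in free energy (harmonic, 1 M) above the separated molecules at ωB97M-V/def2-TZVP//B3LYP-D3(BJ)/def2-SVP in the gas phase. With the low modes and the standard state both changed, we read a barrier that comes to 26.2 kcal/mol in free energy (low modes after Grimme, 1 M) above the separated molecules at ωB97M-V/def2-TZVP//B3LYP-D3(BJ)/def2-SVP in the gas phase.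

We can also hold this ladder against the level that made the geometries. At B3LYP-D3(BJ)/def2-SVP in the gas phase, enthalpy in place of electronic energy moves the barrier, counted from the separated molecules, by 0.4 kcal/mol: the two values count as about the same. For the free energy, at B3LYP-D3(BJ)/def2-SVP in the gas phase, free energy (harmonic, 1 atm) in place of electronic energy raises the barrier, counted from the separated molecules, by 15.2 kcal/mol. With both the low modes and the standard state changed, at B3LYP-D3(BJ)/def2-SVP in the gas phase, free energy (low modes after Grimme, 1 M) in place of electronic energy raises the barrier, counted from the separated molecules, by 13.2 kcal/mol.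

Now we hold the structures still and change only the level that evaluates them. One set of structures, the saddle point and the minima on both sides as optimised at B3LYP-D3(BJ)/def2-SVP, gives a barrier in electronic energy above the separated molecules in the gas phase of 7.4 kcal/mol at B3LYP-D3(BJ)/def2-SVP, 18.5 kcal/mol at B3LYP/6-31G(d), 11.1 kcal/mol at B3LYP-D3(BJ)/def2-TZVP, 14.9 kcal/mol at M06-2X/def2-TZVP and 13.0 kcal/mol at ωB97M-V/def2-TZVP. Each of these can be set against the level of the geometries themselves. Read as a shift, from B3LYP-D3(BJ)/def2-SVP to B3LYP-D3(BJ)/def2-TZVP//B3LYP-D3(BJ)/def2-SVP the barrier, counted from the separated molecules, rises by 3.7 kcal/mol; both barriers are in electronic energy in the gas phase. In the same way, from B3LYP-D3(BJ)/def2-SVP to M06-2X/def2-TZVP//B3LYP-D3(BJ)/def2-SVP the barrier, counted from the separated molecules, rises by 7.5 kcal/mol; both barriers are in electronic energy in the gas phase. One more shift completes the board: from B3LYP-D3(BJ)/def2-SVP to B3LYP/6-31G(d)//B3LYP-D3(BJ)/def2-SVP the barrier, counted from the separated molecules, rises by 11.1 kcal/mol; both barriers are in electronic energy in the gas phase.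

Where does the step lead? Our step shows a reaction energy that comes to -27.0 kcal/mol in electronic energy between the minima at the two ends of the path at B3LYP-D3(BJ)/def2-SVP in the gas phase. Our step has a reaction energy that comes to -40.8 kcal/mol in electronic energy between the minima at the two ends of the path at ωB97M-V/def2-TZVP//B3LYP-D3(BJ)/def2-SVP in the gas phase.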